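`C[C:7]#[N+:4][CH-:2]/[C:5](C)=[N:9]/c1ccc(C#N)cc1`

Start with what hangs on the chain. A methyl group sits on C7, right next to the positively charged nitrogen N4; C2 carries the formal negative charge and one hydrogen; C5 holds the second methyl group; and N9, the imine nitrogen, carries a benzene ring with a cyano group para to it. The reaction as drawn is `C[C:7]#[N+:4][CH-:2]/[C:5](C)=[N:9]/c1ccc(C#N)cc1>>C[c:7]1[n:4][cH:2][c:5](C)[n:9]1-c1ccc(C#N)cc1`.

Walk along the left-hand structure. C7 is triply bonded to N4, N4 is singly bonded to C2, C2 is singly bonded to C5, and C5 is doubly bonded to N9. That makes an open chain of five atoms, with C7 at one end and N9 at the other. The formal plus and minus stand side by side on N4 and C2, and the molecule as a whole is neutral.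

On the right-hand side the chain has closed. The product is a five-membered ring of three carbons and two nitrogens with no formal charges left. It has a methyl group on each of two ring carbons, a hydrogen on a third, and the benzene ring with its cyano group on a ring nitrogen. Only one new bond is needed: C7-N9 closes the ring. Nothing breaks, and the hydrogen on C2 stays where it is. Everything needed for the ring is already in one molecule, and no second reagent appears on either side, so the product is an isomer of the reactant.

How high is the barrier to this ring closure?

Each number in a solvent rests on single points at the gas-phase geometries, in electronic energy at B3LYP-D3(BJ)/def2-SVP, and is set against the gas phase; the barrier is counted from the minimum at the reactant end of the path; up to 0.5 kcal/mol counts as about the same. For this ring closure the calculation finds a barrier of 1.2 kcal/mol in the gas phase. The conductor-like model raises the barrier by 1.1 kcal/mol in acetonitrile and raises it by 0.6 kcal/mol in toluene. The benzene ring stays on N9 throughout. SMD raises the barrier by 1.0 kcal/mol in acetonitrile and raises it by 0.5 kcal/mol in toluene: the second counts as about the same as in the gas phase. The two methyl groups stay on C7 and C5 from one side of the arrow to the other. Which of the two continuum models is used, the conductor-like one or SMD, moves the barrier by no more than 0.5 kcal/mol for either solvent. The charges are IAO charges. The labelled atoms are the five atoms of the chain as drawn, methyl-bearing C7, N4, C2, methyl-bearing C5 and aryl-bearing N9: C7-N9 forms, C7-N4 drops from a triple to a double bond, C5-N9 drops to a single bond, and C2-C5 rises to a double bond. Signs aside, the labelled atoms bear about as much charge at the transition state as at the reactant end of the path. Take 100 steps computed alike whose labelled atoms bear about as much charge, signs aside, at the transition state: acetonitrile in the conductor-like model lowers the barrier in 46 of them, leaves it about the same in 36 and raises it in 18; this step is among the 18 with the higher barrier; in SMD acetonitrile raises this step's barrier.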